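The reaction `[H]/N=[C:8](/N)[N:4](O)/[N:5]=[CH:2]\C>>[H]/N=[C:8](/N)[N:5]([CH-:2]C)/[N:4]=[O+]/[H]` starts from an open chain in which C8, N4, N5 and C2 follow one another. C8 carries two other nitrogen groups: an amino group and a doubly bonded nitrogen that bears a hydrogen. N4, the neighbour of C8, carries a hydroxyl group and is singly bonded to N5. N5 holds a double bond to C2, and C2 bears a methyl group and one hydrogen. The reactant as drawn has no formal charges. On the product side, C8 keeps its amino group and its doubly bonded nitrogen but stands on N5, and N5 has three neighbours: C8, C2 and N4. N4 is doubly bonded to the oxygen, which still bears its hydrogen and has a formal positive charge, while C2 has a formal negative charge.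

Reading the two sides against each other gives the changes. C8-N5 forms, N4-C8 breaks, and C2-N5 drops to a single bond. N4 and N5 stay bonded on both sides, so C8 passes from one of these two atoms to the other. What happens along the way has to come from the calculation. Barriers are counted from the minimum at the reactant end of the path; unless something else is named they are given in electronic energy, in the gas phase, at B3LYP-D3(BJ)/def2-SVP. By bond order is meant the Wiberg bond order in the IAO basis. The two bonds to look at are those at C8. For C8-N5 and N4-C8, at 2% of the stretch of the path in which the bonds change the electronic energy at B3LYP-D3(BJ)/def2-SVP in the gas phase is 18.3 kcal/mol above the minimum at the reactant end of the path, with C8-N5 at 2.15 Å (bond order 0.03), N4-C8 at 1.51 Å (0.89). The path runs in one stage.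

Where does the transition state lie? The transition state lies at 70% of the stretch of the path in which the bonds change. How high is the barrier to this shift? The shift of C8 has a barrier in electronic energy above the minimum at the reactant end of the path at B3LYP-D3(BJ)/def2-SVP in the gas phase that comes to 61.7 kcal/mol, and beside it stands a barrier in electronic energy above the minimum at the reactant end of the path at ωB97M-V/def2-TZVP//B3LYP-D3(BJ)/def2-SVP in the gas phase that comes to 66.4 kcal/mol. How far have the bond changes come at that saddle point? Judged by how far the bond changes have come, the transition state is late.

The atoms to look at again are C8, N4 and N5. At these atoms, at 97% of the stretch of the path in which the bonds change the electronic energy at B3LYP-D3(BJ)/def2-SVP in the gas phase is 48.6 kcal/mol above the minimum at the reactant end of the path, with C8-N5 at 1.55 Å (bond order 0.81), N4-C8 at 2.19 Å (0.08). The point at 97% of that stretch is not the path's end: its energy stands 29.5 kcal/mol above the minimum at the product end of the path. The calculation gives a reaction energy of 19.1 kcal/mol in electronic energy between the minima at the two ends of the path at B3LYP-D3(BJ)/def2-SVP in the gas phase.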